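Notes on this one: `C#[C:3][CH2:7][N:2]=[C:8]=O>>C#[C:3][C:8](=O)[N:2]=[CH2:7]`.

The steps classed with this one are steps that start from one molecule, taken from two public data sets and computed anew; they share one pattern of bonds with it: a carbon-carbon bond forms, a carbon-carbon bond breaks, a carbon-nitrogen single bond becomes a double bond and a carbon-nitrogen double bond becomes a single bond. For the class it counts which bonds change and which of them share an atom, nothing else in the molecule; no member has more than 10 non-hydrogen atoms.

C8-C3 has to be made and C7-C3 has to be broken. The bookkeeping then needs two order changes at the nitrogen: C7-N2 rises to a double bond and N2-C8 drops to a single bond. Now the reactant, an isocyanate on a propargyl chain. C3 is the inner carbon of a terminal alkyne: it is triple-bonded to a carbon that carries one hydrogen, and singly bonded to C7. C7 is a methylene carbon with two hydrogens, bonded to C3 and N2. N2 has no hydrogen; it has a single bond to C7 and a double bond to C8. C8 is the carbon of the isocyanate group, with a double bond to N2 and a double bond to oxygen. As drawn, C3 and C8 share no bond: they are the two ends of the chain C3, C7, N2, C8. At the saddle point these four reacting atoms make a ring of four atoms. New in the product, an acyl imine: C8 is now a carbonyl carbon bonded to C3 and N2, and C7 is a methylene end double-bonded to N2.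

Measured from the minimum at the reactant end of the path, the two barriers share one level, B3LYP-D3(BJ)/def2-SVP in the gas phase, which also gave geometries and harmonic frequencies; in this class one molecule passes through the saddle point. To the electronic barrier is added the change in zero-point energy, the energy that a molecule's vibrations keep even at absolute zero. For this step the calculation gives 80.5 kcal/mol in electronic energy and 77.9 kcal/mol with zero-point energy: its correction is -2.6 kcal/mol. Four in five of 139 counted steps of the class show a correction from -3.7 kcal/mol to -1.7 kcal/mol, median -2.6 kcal/mol; this step's correction lies inside that range. For a further step of the class: its electronic barrier less 2.6 kcal/mol, margin 1.1 kcal/mol: enough in at least four of five counted steps. Here: 80.5 kcal/mol less 2.6 kcal/mol leaves 77.9 kcal/mol, against 77.9 kcal/mol computed: 0.0 kcal/mol apart, inside the margin.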